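Read the structures before anything else: `C([C@@H]1[C@@H](O)[C@@H](O)CN1Cc1c[nH]c2c(nc[n:7]c21)O)O.C([CH2:4][Cl:9])(NC)=O>>C([C@@H]1[C@@H](O)[C@@H](O)CN1Cc1c2[n+:7]([CH2:4]C(NC)=O)cnc(c2[nH]c1)O)O.[Cl-:9]`. In the chloroacetamide, C4 is a methylene carbon that carries Cl9 and is joined to the carbonyl carbon of the amide group. In the substrate, N7 belongs to the six-membered ring of a fused pair of rings and carries no hydrogen as drawn. Its ring neighbours are a fusion carbon and a carbon bearing one hydrogen, and that carbon also touches the second nitrogen of the ring. The hydroxyl group of this ring stands on the carbon next to the second nitrogen. The fusion carbon beside N7 is bonded to the carbon of the five-membered ring that bears the methylene link to the nitrogen of the saturated five-membered ring.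

N7-C4 forms and C4-Cl9 breaks. In the products N7 bears a formal positive charge and Cl9 stands as chloride. The step is a substitution of halide by a pyridine-type nitrogen.

The drawings leave the saddle point open. How long are the two bonds there, does N7 stand opposite Cl9 at C4, and which partner gives up charge?

The reactant side shows a C4-Cl9 length of 1.80 Å in the path's first minimum, and the product side shows an N7-C4 distance of 1.47 Å at the product end of the path. The saddle point has an N7-C4 length of 1.96 Å and C4-Cl9 at 2.37 Å at the transition state. How straight is the line through C4? The computed structure has N7-C4-Cl9 at 172° at the saddle.

For the next question, the charges and the Wiberg bond orders stem from GFN2-xTB. How far has each bond changed in this same picture? The computation gives N7-C4 with a bond order of 0.40 in the transition structure and C4-Cl9 with a bond order of 0.44.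

Which partner gives, and which receives? The substrate has given up charge at the saddle point, and the chloroacetamide has taken up charge at the transition state.

One thing remains to be known: how high is this saddle point? Both energies and geometries were produced by OrbMol v2 (a neural network potential). For the energies, the measure is gas-phase free energy (low modes treated after Grimme, 298 K, 1 atm), from the partners' complex, if nothing else is said. For this step the calculation shows a barrier of 29.1 kcal/mol. The path was followed from one starting conformer. The potential was built to copy ωB97M-V with def2-TZVPD.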